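`Cl[C:1]1=[C:2](Cl)[CH2:5][C:3](=[O:6])[CH2:9]1`

Let us start with what is drawn. C3 is a ketone carbon bearing O6, and its two neighbours are the methylene carbons C5 and C9. C5 is attached to C2 and C9 to C1, while C1 and C2 each carry a chlorine and share the double bond. These five carbons make up a five-membered ring.

We write the step as `Cl[C:1]1=[C:2](Cl)[CH2:5][C:3](=[O:6])[CH2:9]1>>[O+:6]#[C-:3].Cl[C:1](=[CH2:9])[C:2](Cl)=[CH2:5]`.

As drawn, from left to right, this step is a cheletropic loss of carbon monoxide from a cyclic ketone to a diene.

Comparing the two sides, C9-C3 and C5-C3 break, C9-C1 and C2-C5 rise to double bonds, C1-C2 drops to a single bond and C3-O6 rises to a triple bond.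

The forecaster reasoned that two single bonds breaking at once would be repaid only in part by the developing diene conjugation and the strengthening carbon-oxygen bond. It expected the chlorines on C1 and C2 to leave the barrier roughly unchanged. It also expected them to make the step a little more endothermic than the parent case. The forecaster reasoned that two carbon-carbon single bonds would be traded for one extra pi bond and a very strong carbon-oxygen triple bond. The forecaster expected the step to end uphill in electronic energy.

So how high is the climb? Energies are given in electronic energy at ωB97M-V/def2-TZVP//B3LYP-D3(BJ)/def2-SVP in the gas phase, unless something else is named, and a barrier is counted from the reactant at its lowest located minimum.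

For this saddle point the calculation gives a barrier in electronic energy above the reactant at its lowest located minimum at ωB97M-V/def2-TZVP//B3LYP-D3(BJ)/def2-SVP in the gas phase that comes to 58.1 kcal/mol.

The blind forecast of 52.0 kcal/mol for the barrier in electronic energy above the reactant at its lowest located minimum at ωB97M-V/def2-TZVP//B3LYP-D3(BJ)/def2-SVP in the gas phase lies 6.1 kcal/mol under the calculated value.

Now we walk along the kinds of energy. Zero-point energy is the vibrational energy that a molecule keeps even in its lowest vibrational state. With that term included, we have a barrier in electronic energy with zero-point energy above the reactant at its lowest located minimum at ωB97M-V/def2-TZVP//B3LYP-D3(BJ)/def2-SVP in the gas phase that comes to 55.5 kcal/mol. Next on the board goes a barrier in enthalpy above the reactant at its lowest located minimum at ωB97M-V/def2-TZVP//B3LYP-D3(BJ)/def2-SVP in the gas phase that comes to 55.8 kcal/mol. Then comes a barrier in free energy (harmonic, 1 atm) above the reactant at its lowest located minimum at ωB97M-V/def2-TZVP//B3LYP-D3(BJ)/def2-SVP in the gas phase that comes to 54.6 kcal/mol.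

The low modes are the next thing to vary. We write down a barrier in free energy (low modes after Grimme, 1 atm) above the reactant at its lowest located minimum at ωB97M-V/def2-TZVP//B3LYP-D3(BJ)/def2-SVP in the gas phase that comes to 54.8 kcal/mol.

The standard state closes this line of the board. Here we note a barrier in free energy (harmonic, 1 M) above the reactant at its lowest located minimum at ωB97M-V/def2-TZVP//B3LYP-D3(BJ)/def2-SVP in the gas phase that comes to 54.6 kcal/mol, and beside it a barrier in free energy (low modes after Grimme, 1 M) above the reactant at its lowest located minimum at ωB97M-V/def2-TZVP//B3LYP-D3(BJ)/def2-SVP in the gas phase that comes to 54.8 kcal/mol.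

Now we keep the structures and change the method. Keeping the structures of the saddle point and of the minima on both sides as B3LYP-D3(BJ)/def2-SVP gave them, the barrier in electronic energy above the reactant at its lowest located minimum in the gas phase is 55.7 kcal/mol at B3LYP-D3(BJ)/def2-SVP, 52.5 kcal/mol at B3LYP-D3(BJ)/def2-TZVP, 55.8 kcal/mol at M06-2X/6-311+G(d,p), 57.5 kcal/mol at M06-2X/6-31G(d) and 58.1 kcal/mol at ωB97M-V/def2-TZVP.

We can also take these one at a time. In electronic energy in the gas phase, the change from B3LYP-D3(BJ)/def2-SVP to B3LYP-D3(BJ)/def2-TZVP//B3LYP-D3(BJ)/def2-SVP lowers the barrier, counted from the reactant at its lowest located minimum, by 3.2 kcal/mol. Next, in electronic energy in the gas phase, the change from B3LYP-D3(BJ)/def2-SVP to M06-2X/6-311+G(d,p)//B3LYP-D3(BJ)/def2-SVP moves the barrier, counted from the reactant at its lowest located minimum, by 0.1 kcal/mol, which counts as about the same. And in electronic energy in the gas phase, the change from B3LYP-D3(BJ)/def2-SVP to M06-2X/6-31G(d)//B3LYP-D3(BJ)/def2-SVP raises the barrier, counted from the reactant at its lowest located minimum, by 1.8 kcal/mol.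

Where does the step lead? It ends at a reaction energy in electronic energy between the minima at the two ends of the path at ωB97M-V/def2-TZVP//B3LYP-D3(BJ)/def2-SVP in the gas phase that comes to 25.6 kcal/mol. Beside that entry we write a reaction energy in electronic energy between the minima at the two ends of the path at B3LYP-D3(BJ)/def2-SVP in the gas phase that comes to 29.8 kcal/mol. The last entry on the board is a reaction energy in electronic energy between the separate, relaxed molecules of the two sides at ωB97M-V/def2-TZVP//B3LYP-D3(BJ)/def2-SVP in the gas phase that comes to 25.2 kcal/mol.

The blind forecast of 18.0 kcal/mol for the reaction energy in electronic energy between the separate, relaxed molecules of the two sides at ωB97M-V/def2-TZVP//B3LYP-D3(BJ)/def2-SVP in the gas phase lies 7.2 kcal/mol under the calculated value.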